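`C[C:1]([CH3:7])=[C:8](c1ccc([N+](=O)[O-])cc1)[CH:4]=[O:6]`

C1 of the reactant `C[C:1]([CH3:7])=[C:8](c1ccc([N+](=O)[O-])cc1)[CH:4]=[O:6]` carries two methyl groups, one of them the labelled carbon C7, and its double-bond partner C8 carries a nitrophenyl ring and the aldehyde carbon C4. The drawn product is `C[C:1](=[CH2:7])/[C:8](c1ccc([N+](=O)[O-])cc1)=[CH:4]\[OH:6]`. The step drawn here, read from left to right, is a [1,5] sigmatropic shift of hydrogen from a methyl group, cis to the carbonyl group, to the oxygen of an enone or enal, giving a dienol. The hydrogen that changes place is H7, one of the three hydrogens on C7. On the aromatic ring, the nitro group stands para to C8, and C4 bears one hydrogen besides O6. Along the heavy atoms, the reacting chain runs C7, C1, C8, C4, O6, five atoms in a row, with double bonds at C1-C8 and C4-O6 in the reactant. The H7-C7 bond breaks and the H7-O6 bond forms. C7-C1 rises to a double bond, C1-C8 drops to a single bond, C8-C4 rises to a double bond and C4-O6 drops to a single bond. In the product, C7 is a methylene end with two hydrogens and O6 is a hydroxyl oxygen bearing the former H7. The two barriers are taken from the reactant at its lowest located minimum; one level serves throughout, B3LYP-D3(BJ)/def2-SVP in the gas phase, for geometries and harmonic frequencies too; in this class one molecule passes through the saddle point. To the electronic barrier is added the change in zero-point energy, the energy that a molecule's vibrations keep even at absolute zero. This step's barrier goes from 24.8 kcal/mol in electronic energy to 22.3 kcal/mol with zero-point energy: by -2.5 kcal/mol. The class is counted over 225 steps: their median correction is -2.6 kcal/mol, and four in five of them fall between -2.8 kcal/mol and -2.5 kcal/mol; the step told here lies at the upper end of that range. A margin of 0.2 kcal/mol around the electronic barrier less 2.6 kcal/mol took in at least four in five of these steps: keep it for a further step. Checked on this step itself: 22.2 kcal/mol from the rule, 22.3 kcal/mol from the calculation, a distance of 0.1 kcal/mol, inside the margin.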